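Reading `Fc1ccc([C:3]#[N+:4][O-:2])cc1.CC(=O)[C:6]#[CH:9]>>CC(=O)[c:6]1[c:3](-c2ccc(F)cc2)[n:4][o:2][cH:9]1` from the left, C3 carries a fluorophenyl ring and a triple bond to N4, which bears O2, while C6 carries an acetyl group and a triple bond to C9, which bears a hydrogen. Bonds C3-C6 and O2-C9 form. The product holds a five-membered ring in which the acetyl group and the fluorophenyl ring stand on neighbouring carbons. The step drawn here, read from left to right, is a 1,3-dipolar cycloaddition of a nitrile oxide to an alkyne.

From the structures one would expect the acetyl group to polarise the alkyne and to make C9 the more electrophilic carbon. The forecaster mistook C3 for the more nucleophilic end of the dipole, which in a nitrile oxide is the oxygen, and reasoned from this that joining C3 to C6 would give a poorer frontier-orbital match. The forecaster judged that this supposed mismatch should raise the barrier somewhat, while conjugation with the aryl ring should stabilise the dipole. The forecaster expected the step to release energy, since one pi bond of the alkyne and one of the nitrile oxide should give way to two sigma bonds.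

Now the height of the climb. What follows is electronic energy at ωB97M-V/def2-TZVP on geometries from B3LYP-D3(BJ)/def2-SVP in the gas phase, with each barrier counted from the separated molecules, wherever nothing else is named. The calculation gives a barrier that comes to 9.6 kcal/mol in electronic energy above the separated molecules at ωB97M-V/def2-TZVP//B3LYP-D3(BJ)/def2-SVP in the gas phase. The blind forecast of 14.0 kcal/mol for the barrier in electronic energy above the separated molecules at ωB97M-V/def2-TZVP//B3LYP-D3(BJ)/def2-SVP in the gas phase proved 4.4 kcal/mol too high.

The count can also start from the complex of the two partners at the reactant end of the path. That zero yields a barrier that comes to 15.4 kcal/mol in electronic energy above the complex of the two partners at ωB97M-V/def2-TZVP//B3LYP-D3(BJ)/def2-SVP in the gas phase. The distance between the two zeros can be read at the level of the geometries. Counted from the complex of the two partners the barrier in electronic energy at B3LYP-D3(BJ)/def2-SVP in the gas phase is 7.8 kcal/mol higher than counted from the separated molecules. One caution: in a basis of this size each partner borrows the other's basis functions once the two are close, which lowers the complex and the transition state by a few kcal/mol against the separated molecules (basis-set superposition).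

The energy method can change while the geometries stay fixed. On the geometries optimised at B3LYP-D3(BJ)/def2-SVP, the saddle point's and those of the minima on both sides, the barrier in electronic energy above the separated molecules in the gas phase comes to 5.9 kcal/mol at B3LYP-D3(BJ)/def2-SVP, 11.8 kcal/mol at B3LYP/6-31G(d), 12.2 kcal/mol at ωB97X-D/def2-TZVP and 9.6 kcal/mol at ωB97M-V/def2-TZVP. Set against the level of the geometries, from B3LYP-D3(BJ)/def2-SVP to B3LYP/6-31G(d)//B3LYP-D3(BJ)/def2-SVP the barrier, counted from the separated molecules, rises by 5.9 kcal/mol; both barriers are in electronic energy in the gas phase. Likewise, from B3LYP-D3(BJ)/def2-SVP to ωB97X-D/def2-TZVP//B3LYP-D3(BJ)/def2-SVP the barrier, counted from the separated molecules, rises by 6.3 kcal/mol; both barriers are in electronic energy in the gas phase.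

The step leads to a reaction energy of -85.5 kcal/mol in electronic energy between the separate, relaxed molecules of the two sides at ωB97M-V/def2-TZVP//B3LYP-D3(BJ)/def2-SVP in the gas phase. The blind forecast of -70.0 kcal/mol for the reaction energy in electronic energy between the separate, relaxed molecules of the two sides at ωB97M-V/def2-TZVP//B3LYP-D3(BJ)/def2-SVP in the gas phase proved 15.5 kcal/mol too high. The path itself has a reaction energy of -79.9 kcal/mol in electronic energy between the minima at the two ends of the path at ωB97M-V/def2-TZVP//B3LYP-D3(BJ)/def2-SVP in the gas phase. The geometry level gives a reaction energy of -73.9 kcal/mol in electronic energy between the minima at the two ends of the path at B3LYP-D3(BJ)/def2-SVP in the gas phase.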